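Which bonds have to be made and broken in `COC(=O)C[C:4](=[O:2])[CH:1]=[C:5]=[O:8].[CH:10]#[CH:3]>>COC(=O)C[c:4]1[o:2][cH:10][cH:3][c:5](=[O:8])[cH:1]1`, and what stands at the reacting atoms on each side?

As drawn, from left to right, this step is a [4+2] cycloaddition of an alpha-oxoketene with an alkyne to a 4H-pyran-4-one.

O2-C10 and C5-C3 have to be made: these are the two new bonds, and each joins an atom of the oxoketene to a carbon of the alkyne. No pair of atoms bonded on the left is parted on the right. The other changes are changes of bond order as drawn: O2-C4 drops to a single bond, C1-C5 drops to a single bond, C10-C3 is a triple bond on the left and a double bond on the right, and C4-C1 rises to a double bond.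

The oxoketene on the left is an open chain: a methyl ester group, a methylene, the ketone carbon C4 with its oxygen O2, then C1, which bears one hydrogen and is doubly bonded to the ketene carbon C5, itself doubly bonded to O8. The other reactant is the bare alkyne, with one hydrogen on each of C10 and C3.

The right side is one molecule with a six-membered ring. Its ring runs O2, C10, C3, C5, C1, C4 and back to O2. C5 is a ring carbonyl carbon bearing O8, and C4 carries the methylene of the side chain, which ends in the methyl ester group.

The comparison is of electronic energies in the gas phase; both levels are run on one set of geometries, from B3LYP-D3(BJ)/def2-SVP; each reaction energy is taken between the separate, relaxed molecules of the two sides.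

The reaction energy of this step is -62.7 kcal/mol at B3LYP-D3(BJ)/def2-SVP, -55.8 kcal/mol at B3LYP-D3(BJ)/def2-TZVP: a shift of +6.9 kcal/mol.

In this class, with 277 steps counted, the median shift is +7.7 kcal/mol, with eight of ten between +7.0 kcal/mol and +8.8 kcal/mol; among those counted, this step lies under that span.

As to a further step of the class, add 7.7 kcal/mol to the value at B3LYP-D3(BJ)/def2-SVP, and the result estimates that step's reaction energy at B3LYP-D3(BJ)/def2-TZVP, usually to within 1.1 kcal/mol (how far that span reaches from its median); that margin is on the change of level alone.

Applied to this step, the rule turns -62.7 kcal/mol into -55.0 kcal/mol (plus 7.7 kcal/mol); at B3LYP-D3(BJ)/def2-TZVP the calculation gives -55.8 kcal/mol, 0.8 kcal/mol away, inside the margin; a step beyond the span's end nearer the median can still lie inside the margin, which is the span's longer side.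

How often such an estimate holds was counted on some computed cases of the class; for further cases it may hold less often.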